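`Fc1ccccc1[C:3]#[N+:5][S-:1].C[Se][CH:2]=[CH2:7]`

On the left of the arrow, C3 of the nitrile sulfide `Fc1ccccc1[C:3]#[N+:5][S-:1]` carries a phenyl ring with a fluorine on the ring carbon next to the point of attachment. C3 is triply bonded to N5, which bears the formal plus charge, and N5 is bonded to S1, which bears the formal minus charge. Beside it stands the alkene `C[Se][CH:2]=[CH2:7]`: C2 carries one hydrogen and a methylselanyl group, bonded through selenium, while C7 is a plain methylene end. The right side is a single molecule, `C[Se][C@H:2]1[C:3](c2ccccc2F)=[N:5][S:1][CH2:7]1`. As drawn, from left to right, this step is a 1,3-dipolar cycloaddition of a nitrile sulfide to an alkene. Two new bonds appear on the product side. C3-C2 forms between the carbon bearing the aryl ring and the carbon bearing selenium, and S1-C7 forms between the sulfur end and the methylene end. No drawn connection between two atoms is gone. C2-C7 drops to a single bond, and C3-N5, triple on the left, is drawn double on the right. The product has a five-membered ring. C2 is now a stereocentre, bonded to selenium, hydrogen, C3 and C7, and is drawn with one configuration. The formal charges at N5 and S1 are gone from the drawing. By reaction energy is meant the difference between the separate, relaxed molecules of the two sides; all energies are electronic energies in the gas phase; the geometries come from B3LYP-D3(BJ)/def2-SVP and stay the same at both levels. From B3LYP-D3(BJ)/def2-SVP to ωB97M-V/def2-TZVP this step's reaction energy goes from -47.0 kcal/mol to -53.7 kcal/mol, a shift of -6.7 kcal/mol. Among the 792 steps counted for this class, shifts run from -9.4 kcal/mol to -6.3 kcal/mol in eight cases of ten, with a median of -7.6 kcal/mol; this step, one of those counted, lies inside that span. For a further step in this class, take 7.6 kcal/mol off the value at B3LYP-D3(BJ)/def2-SVP, and the result estimates that step's reaction energy at ωB97M-V/def2-TZVP, with a margin of 1.8 kcal/mol, that span's farthest reach from its median; such a margin covers the move from one level to the other and says nothing of the error left at the second. On this step: -47.0 kcal/mol less 7.6 kcal/mol gives -54.6 kcal/mol; the calculation at ωB97M-V/def2-TZVP has -53.7 kcal/mol; the two values lie 0.9 kcal/mol apart, inside the margin.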